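`[O:5]=[C:4]1[CH2:9][C@H:6]2[O:1][C@@H:8]12`

Six atoms, O5, C4, C9, C6, O1 and C8, make up the ring in which the bonds change at the saddle point of this step: `[O:5]=[C:4]1[CH2:9][C@H:6]2[O:1][C@@H:8]12>>[O:5]1[C:4](=[CH2:9])[C@@H:8]1[CH:6]=[O:1]`. In the reactant, `[O:5]=[C:4]1[CH2:9][C@H:6]2[O:1][C@@H:8]12`, C4 carries the carbonyl oxygen O5 and belongs to a four-membered carbon ring with C9, C6 and C8. A three-membered ring of C6, O1 and C8 shares the carbons C6 and C8 with that ring. In the product, `[CH2:9]=[C:4]1[O:5][C@H:8]1[CH:6]=[O:1]`, a three-membered ring contains O5, C4 and C8, the methylene end C9 stands on C4, and C8 carries an aldehyde group made of C6 and O1. Read across the arrow, O5-C8 forms, while O1-C8 and C9-C6 break. C6-O1 rises to a double bond, as does C4-C9, and O5-C4 drops to a single bond.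

The saddle point and the minima on both sides were optimised at B3LYP-D3(BJ)/def2-SVP in gas phase, and every other level in this discussion is a single point on those geometries. The discussion covers this one saddle point at three levels. How high is the barrier on the optimised structures? What does each single point give? And how large is the shift from the geometries' own level to each of the others?

Barriers are counted from the minimum at the reactant end of the path; unless something else is named they are given in electronic energy, in the gas phase, at B3LYP-D3(BJ)/def2-SVP. On the optimised structures, the calculation finds a barrier of 55.7 kcal/mol in electronic energy above the minimum at the reactant end of the path at B3LYP-D3(BJ)/def2-SVP in the gas phase. The first single point yields a barrier of 56.2 kcal/mol in electronic energy above the minimum at the reactant end of the path at B3LYP/def2-SVP//B3LYP-D3(BJ)/def2-SVP in the gas phase. A second single point, with another functional and another basis set, yields a barrier of 66.5 kcal/mol in electronic energy above the minimum at the reactant end of the path at M06-2X/def2-TZVP//B3LYP-D3(BJ)/def2-SVP in the gas phase.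

Now the two ends of the path. The optimised structures give a reaction energy of 1.0 kcal/mol in electronic energy between the minima at the two ends of the path at B3LYP-D3(BJ)/def2-SVP in the gas phase. The first single point gives a reaction energy of 0.6 kcal/mol in electronic energy between the minima at the two ends of the path at B3LYP/def2-SVP//B3LYP-D3(BJ)/def2-SVP in the gas phase. The second comes to a reaction energy of 3.1 kcal/mol in electronic energy between the minima at the two ends of the path at M06-2X/def2-TZVP//B3LYP-D3(BJ)/def2-SVP in the gas phase.

The shifts in the barrier remain, in the same order of levels. Going from B3LYP-D3(BJ)/def2-SVP to B3LYP/def2-SVP//B3LYP-D3(BJ)/def2-SVP, in electronic energy in the gas phase, moves the barrier, counted from the minimum at the reactant end of the path, by 0.5 kcal/mol, which counts as about the same. For the second single point, going from B3LYP-D3(BJ)/def2-SVP to M06-2X/def2-TZVP//B3LYP-D3(BJ)/def2-SVP, in electronic energy in the gas phase, raises the barrier, counted from the minimum at the reactant end of the path, by 10.8 kcal/mol.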